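Read from `C[S:2][O:5][C:3](C)(C)[C:1]#[C:9]C1OCCO1>>C[S@@:2](=[O:5])[C:9](C1OCCO1)=[C:1]=[C:3](C)C`, the job is to make C9-S2 and to break C3-O5. As drawn, from left to right, this step is a [2,3]-sigmatropic rearrangement of a propargylic sulfenate to an allenyl sulfoxide. The reactant is an open-chain sulfenate: S2 carries a methyl group and is single-bonded to O5, and O5 is single-bonded to C3. C3 is a tertiary carbon with two methyl groups and the alkyne carbon C1. C1 is triple-bonded to C9, and C9 carries a dioxolane ring, a five-membered cyclic acetal joined through the carbon between its two oxygens. S2 starts on the oxygen at one end of this chain and has to reach C9 at the other end, with O5 staying on S2. At the saddle point the reacting atoms form a ring of five atoms. In the product O5-S2 rises to a double bond, C1-C3 rises to a double bond, and C9-C1 drops to a double bond, which gives an allene running through C9, C1 and C3. S2 now bears the methyl group, O5 and C9, and is drawn with a defined configuration. C9 bears S2 and the dioxolane ring, and C3 bears two methyl groups. On geometries from B3LYP-D3(BJ)/def2-SVP throughout: electronic energies in the gas phase, with barriers from the reactant at its lowest located minimum. Between B3LYP-D3(BJ)/def2-SVP and ωB97M-V/def2-TZVP this step's barrier moves by +1.8 kcal/mol: from 18.6 kcal/mol to 20.4 kcal/mol. In its class 138 steps are computed alike, median move +1.5 kcal/mol; the middle eight tenths reach from -0.5 kcal/mol to +4.0 kcal/mol: this step lies inside that span. Here the allowance outweighs the class's median move, +1.5 kcal/mol; for a next step computed alike expect the barrier at ωB97M-V/def2-TZVP within 2.5 kcal/mol of its barrier at B3LYP-D3(BJ)/def2-SVP plus the class's median: no fewer than eight of ten counted steps lay within the allowance. The bare distance between this step's two barriers is 1.8 kcal/mol; adding the median gives 20.1 kcal/mol and leaves 0.3 kcal/mol: within the allowance. This step does not belong to the 138 steps counted.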